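Which bonds have to be made and which broken, and between which labelled atoms, in `CO[C:6]1=[C:9]([Si](C)(C)C)[CH2:1][O:4][C:5](=O)[CH2:7]1>>CO[C:6]([C:9]([Si](C)(C)C)=[CH2:1])=[CH2:7].O=[C:5]=[O:4]`? As drawn, from left to right, this step is a retro-hetero-Diels-Alder loss of carbon dioxide from a 3,6-dihydro-2-pyranone to a diene. You start with the two that break: C7-C5 and C1-O4. What is made? No new pair of atoms is joined; the change lies in bonds already there. Each of C7-C6, C9-C1 and O4-C5 rises to a double bond, and C6-C9 drops to a single bond. What sits at these atoms? Take the reactant, `CO[C:6]1=[C:9]([Si](C)(C)C)[CH2:1][O:4][C:5](=O)[CH2:7]1`, and you see a six-membered ring holding a single ring oxygen, O4, bonded to the carbonyl carbon C5. C6 carries a methoxy group and C9 a trimethylsilyl group. C1 and C7 are methylene carbons: C1 stands between C9 and O4, and C7 between C6 and C5. And what do you have on the right? You have the diene `[CH2:7]=[C:6](OC)[C:9](=[CH2:1])[Si](C)(C)C`, whose methylene ends are C1 and C7, and carbon dioxide, `O=[C:5]=[O:4]`, built from C5, O4 and the carbonyl oxygen. The structures are the gas-phase ones throughout, and a solvent model is laid on them in single-point calculations; the zero of every barrier is the reactant at its lowest located minimum; barriers are told in electronic energy, at B3LYP-D3(BJ)/def2-SVP. This step has a barrier of 28.9 kcal/mol in the gas phase and one of 24.6 kcal/mol in a conductor-like polarizable continuum model of acetonitrile, and the shift is -4.3 kcal/mol. With 493 steps of this class counted, the shifts centre on a median of -2.4 kcal/mol, with eight of ten inside -4.2 kcal/mol to -0.8 kcal/mol; this step belongs to those counted and lies below that span. Turning to a further step of this class, the barrier in the conductor-like model of acetonitrile is estimated as the one in the gas phase less 2.4 kcal/mol, plus or minus 1.8 kcal/mol (so far does the span reach from its median); no error of a continuum model is in that margin, only the spread of the shift; with 1.8 kcal/mol of margin on 2.4 kcal/mol, eight cases of ten share the sign of the shift, while its size runs from -4.2 kcal/mol to -0.8 kcal/mol. Taking this step as the case, 28.9 kcal/mol less 2.4 kcal/mol is 26.5 kcal/mol; the calculation in the conductor-like model of acetonitrile gives 24.6 kcal/mol, a distance of 1.9 kcal/mol, outside the margin; with nothing taken off the gap would be 4.3 kcal/mol.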